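`C[C:3]#[N+:1][CH2-:9].CCOC(=O)[CH:4]=[C:7](C)C>>CCOC(=O)[C@@H:4]1[C:3](C)=[N:1][CH2:9][C:7]1(C)C`

`[CH:3]#[N+:1][CH2-:9].CCOC(=O)[CH:4]=[C:7](C)C>>CCOC(=O)[C@H:4]1[CH:3]=[N:1][CH2:9][C:7]1(C)C`

As drawn, from left to right, either reaction is a 1,3-dipolar cycloaddition of a nitrile ylide to an alkene.

The alkene is the same in both reactions: an ethyl ester whose carbonyl carbon is attached to C4, with C4 doubly bonded to C7. C4 bears one hydrogen as well, and C7 bears two methyl groups. The nitrile ylide has the same three-atom core in both reactions: C9 is a methylene end with a formal negative charge, and N1 carries a formal positive charge, joined to C9 by a single bond and to C3 by a triple bond. Two bonds form in each reaction, C3-C4 and C9-C7, and none breaks as drawn. C4-C7 drops to a single bond, and the carbon-nitrogen triple bond of the ylide appears as a double bond in the product. The one group that is changed stands on C3, an atom that gains a bond: C3 carries a methyl group in the methyl member and a hydrogen in the hydrogen member. Each product is a five-membered cyclic imine. Its ring runs through C3, C4, C7, C9 and N1, with the ester group on C4 and the two methyl groups on C7.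

Electronic energy and the gas phase hold for every barrier here; the energies at both levels rest on the geometries optimised at B3LYP-D3(BJ)/def2-SVP; the zero of both barriers is the separated molecules; gaps of 1.0 kcal/mol or less are left uncalled. The methyl member's barrier stands at 4.6 kcal/mol and the hydrogen member's at 8.0 kcal/mol at M06-2X/def2-TZVP; between the two lies a gap of 3.4 kcal/mol, the methyl member being the lower. The barriers at ωB97M-V/def2-TZVP are 4.7 kcal/mol for the methyl member and 7.9 kcal/mol for the hydrogen member; the gap is 3.2 kcal/mol, and the lower barrier is the methyl member's. The methyl member's barrier moves by +0.1 kcal/mol from M06-2X/def2-TZVP to ωB97M-V/def2-TZVP, the hydrogen member's by -0.1 kcal/mol: the gap (the hydrogen member's barrier less the methyl member's) goes from +3.4 kcal/mol to +3.2 kcal/mol and so moves by 0.2 kcal/mol. Over 72 counted pairs, made of 93 reactions of this class, by size, the median move is 0.3 kcal/mol for a barrier and 0.2 kcal/mol for a gap, and eight gaps of ten move by 0.4 kcal/mol or less; where the gap is called at M06-2X/def2-TZVP, in 62 pairs, the order holds at ωB97M-V/def2-TZVP in 59, turns in none and is too close to call in 3; this pair is one of those counted. Should a further pair of this class come up, take the gap at M06-2X/def2-TZVP as the estimate of the gap at ωB97M-V/def2-TZVP, usually to within 0.4 kcal/mol; against a gap's 0.2 kcal/mol, a barrier's own median move is 0.3 kcal/mol: more, but not twice as much; none of these numbers says how accurate either level is. Worked on this pair: a move of 0.2 kcal/mol, within the 0.4 kcal/mol that eight of ten keep; the order of the two holds, with the methyl member the lower at M06-2X/def2-TZVP as at ωB97M-V/def2-TZVP.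

How often such an estimate holds was counted on some computed cases of the class; for further cases it may hold less often.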